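Which bonds change in the step `CC[C:1](C)=[N+:7]=[N-:4].C[C:9]#[C:6]C=O>>CC[C@@:1]1(C)[N:7]=[N:4][C:6](C=O)=[C:9]1C`, and what is its computed barrier? As drawn, from left to right, this step is a 1,3-dipolar cycloaddition of a diazo compound to an alkyne. Two bonds have to be made, C1-C9 and N4-C6, and as drawn no bond is broken outright. C1-N7, a double bond in the diazo compound, drops to a single bond. C9-C6, the triple bond of the alkyne, is a double bond in the product. In the diazo compound, C1 carries a methyl group and an ethyl group and has no hydrogen. N7, the middle nitrogen, bears the formal positive charge, and N4, the end nitrogen, bears the formal negative charge. In the alkyne, C9 carries a methyl group and C6 carries an aldehyde group. The product has no formal charges and contains a five-membered ring, in which C1 is joined to N7, N7 to N4, N4 to C6, C6 to C9 and C9 to C1. Neither reactant has a stereocentre. In the product, C1 bears four different substituents and is drawn as a stereocentre with a defined configuration. The level is B3LYP-D3(BJ)/def2-SVP throughout, and the kind of energy is electronic; no structure was relaxed in a solvent model: each such model acts on the gas-phase geometries as they are; the zero of every barrier is the separated molecules. From a conductor-like polarizable continuum model of acetonitrile to the SMD (solvation model based on density) continuum model of acetonitrile this step's barrier goes from 3.5 kcal/mol to 4.1 kcal/mol, and the shift is +0.6 kcal/mol. With 520 steps of this class counted, the barrier shifts by a median of -0.8 kcal/mol, in eight of ten steps by -1.3 kcal/mol to -0.2 kcal/mol; this step belongs to those counted and lies above that span. Turning to a further step of this class, the barrier in the conductor-like model of acetonitrile less 0.8 kcal/mol serves as the estimate of the one in the SMD model of acetonitrile, in most cases within 0.6 kcal/mol, the farthest that the span runs from its median; the margin takes up the spread of the shift: how near a continuum model comes to a real solvent is another matter; at 0.6 kcal/mol the margin is over half of the median's 0.8 kcal/mol: the rule says which way the barrier shifts rather than how far. Taking this step as the case, 3.5 kcal/mol less 0.8 kcal/mol is 2.7 kcal/mol, while the SMD model of acetonitrile gives 4.1 kcal/mol; the gap, 1.4 kcal/mol, lies outside the margin; with nothing taken off the gap would be 0.6 kcal/mol: on this step the rule does worse than leaving the barrier as it is.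

How often such an estimate holds was counted on some computed cases of the class; for further cases it may hold less often.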